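Exam question: follow the reaction `CC(=O)[C:9]#[N+:2][O-:3].C[C:4]#[C:8]C>>CC(=O)[c:9]1[n:2][o:3][c:8](C)[c:4]1C` along its path, and state where the transition state lies and in which sequence the new bonds change.

Answer: two bonds have to be made, C9-C4 and O3-C8, and none of the drawn bonds has to break. The links N2-O3, C9-N2 and C4-C8 are present on both sides of the arrow and end up inside the ring. In `CC(=O)[C:9]#[N+:2][O-:3]`, C9 carries the acetyl group and is joined to N2 by a triple bond; N2 bears a formal positive charge and O3 a formal negative charge, and O3 is bonded to N2 alone. In `C[C:4]#[C:8]C`, C4 and C8 are joined by a triple bond, and each bears a methyl group. In the drawn ring of `CC(=O)[c:9]1[n:2][o:3][c:8](C)[c:4]1C`, five atoms stand in the sequence C9, N2, O3, C8, C4, so the acetyl group stays on C9 and the two methyl groups stand on C8 and C4.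

The step drawn here, read from left to right, is a 1,3-dipolar cycloaddition of a nitrile oxide to an alkyne.

What the drawing leaves open is the height of the climb, the place of the transition state and the sequence of the two new bonds. Unless something else is named, an energy here is an electronic energy at B3LYP-D3(BJ)/def2-SVP in the gas phase and a barrier is counted from the complex of the two partners. By bond order is meant the Wiberg bond order in the IAO basis, by charge the IAO charge.

Where does the transition state lie? The transition state is reached at 20% of the stretch of the path in which the bonds change. The calculation finds a barrier of 17.0 kcal/mol at B3LYP-D3(BJ)/def2-SVP in the gas phase, in electronic energy, above the complex of the two partners. Beside it stands a barrier of 20.0 kcal/mol at ωB97M-V/def2-TZVP//B3LYP-D3(BJ)/def2-SVP in the gas phase, in electronic energy, above the complex of the two partners.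

How far have the two forming bonds come at the transition state? At the transition state the two forming bonds stand, on average, at 17% of their change in bond order; under 40% counts as early and over 60% as late, so it is early; the per cent of the stretch measures something else, the place on the way.

The atoms to watch next are C9 with C4 and O3 with C8, the pairs that the new bonds join. The point at 26% of the stretch of the path in which the bonds change has an electronic energy at B3LYP-D3(BJ)/def2-SVP in the gas phase of 16.6 kcal/mol above the complex of the two partners, with 2.19 Å for C9-C4 (bond order 0.33), 2.39 Å for O3-C8 (0.20).

Do C9-C4 and O3-C8 change together or one after the other? Along the path O3-C8 lags behind C9-C4. C9-C4 reaches half of its change at 42% of the stretch of the path in which the bonds change, and O3-C8 reaches half of its change at 59% of that stretch. The path has a single stage.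

One further point concerns the same pairs of atoms, C9 with C4 and O3 with C8. The point at 99% of the stretch of the path in which the bonds change has an electronic energy at B3LYP-D3(BJ)/def2-SVP in the gas phase of 66.6 kcal/mol below the complex of the two partners, with 1.48 Å for C9-C4 (bond order 1.16), 1.45 Å for O3-C8 (1.03).

At 99% of that stretch the path is not yet at its end: the energy there lies 9.4 kcal/mol above the minimum at the product end of the path. The step as a whole has a -76.0 kcal/mol reaction energy at B3LYP-D3(BJ)/def2-SVP in the gas phase, in electronic energy, between the minima at the two ends of the path.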